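In `C[SiH:4](C)[C@H:8]1[CH:2]=[CH:6][CH:1]=[C:9]1c1cccc(Cl)c1>>C[SiH:4](C)[C@@H:2]1[CH:8]=[C:9](c2cccc(Cl)c2)[CH:1]=[CH:6]1` the bonds to make and break are two: Si4-C2 forms and Si4-C8 breaks. Silicon takes its two methyl groups and its hydrogen along, from the ring carbon C8 to the neighbouring ring carbon C2, and the chlorophenyl group stays on C9. The drawn double bonds change places in the same step: C2-C6 drops to a single bond, C1-C9 drops to a single bond, C8-C9 rises to a double bond and C6-C1 rises to a double bond.

The step drawn here, read from left to right, is a [1,5]-sigmatropic shift of a silyl group around a cyclopentadiene ring.

Where do the structures come from? The saddle point and the minima on both sides were optimised at B3LYP-D3(BJ)/def2-SVP, and each of the other levels named below is a single point on those structures. Two questions are then open. How high is the barrier at the level of the optimisation? And how far does the number differ from level to level for this one saddle point?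

The first question comes with a convention: unless something else is named, an energy here is an electronic energy at B3LYP-D3(BJ)/def2-SVP in the gas phase, and a barrier is counted from the reactant at its lowest located minimum. For the passage of silicon from C8 to C2 the calculation arrives at a barrier of 15.1 kcal/mol in electronic energy above the reactant at its lowest located minimum at B3LYP-D3(BJ)/def2-SVP in the gas phase. The two sides of the drawn step have a 2.3 kcal/mol reaction energy in electronic energy between the separate, relaxed molecules of the two sides at B3LYP-D3(BJ)/def2-SVP in the gas phase.

What comes of a change of basis set on the same functional? The saddle point of this step now shows a barrier of 15.1 kcal/mol in electronic energy above the reactant at its lowest located minimum at B3LYP-D3(BJ)/6-31G(d)//B3LYP-D3(BJ)/def2-SVP in the gas phase, and the two sides have a 2.2 kcal/mol reaction energy in electronic energy between the separate, relaxed molecules of the two sides at B3LYP-D3(BJ)/6-31G(d)//B3LYP-D3(BJ)/def2-SVP in the gas phase. Going from B3LYP-D3(BJ)/def2-SVP to B3LYP-D3(BJ)/6-31G(d)//B3LYP-D3(BJ)/def2-SVP, in electronic energy in the gas phase, moves the barrier, counted from the reactant at its lowest located minimum, by 0.0 kcal/mol, which counts as about the same.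

What comes of a change of functional on the basis set of the optimisation? One such single point assigns the step a barrier of 12.6 kcal/mol in electronic energy above the reactant at its lowest located minimum at PBE0-D3(BJ)/def2-SVP//B3LYP-D3(BJ)/def2-SVP in the gas phase, along with a 2.0 kcal/mol reaction energy in electronic energy between the separate, relaxed molecules of the two sides at PBE0-D3(BJ)/def2-SVP//B3LYP-D3(BJ)/def2-SVP in the gas phase. Going from B3LYP-D3(BJ)/def2-SVP to PBE0-D3(BJ)/def2-SVP//B3LYP-D3(BJ)/def2-SVP, in electronic energy in the gas phase, lowers the barrier, counted from the reactant at its lowest located minimum, by 2.5 kcal/mol.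

Does a range-separated level on that basis set give another number? The saddle point between C8 and C2 carries a barrier of 14.9 kcal/mol in electronic energy above the reactant at its lowest located minimum at ωB97X-D/def2-SVP//B3LYP-D3(BJ)/def2-SVP in the gas phase, and the two sides have a 2.0 kcal/mol reaction energy in electronic energy between the separate, relaxed molecules of the two sides at ωB97X-D/def2-SVP//B3LYP-D3(BJ)/def2-SVP in the gas phase. Going from B3LYP-D3(BJ)/def2-SVP to ωB97X-D/def2-SVP//B3LYP-D3(BJ)/def2-SVP, in electronic energy in the gas phase, moves the barrier, counted from the reactant at its lowest located minimum, by 0.1 kcal/mol, which counts as about the same.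

Two levels remain, each with a functional and a basis set of its own. What does the first of them give for the migration of Si4? Here the step has a barrier of 13.0 kcal/mol in electronic energy above the reactant at its lowest located minimum at M06-2X/6-311+G(d,p)//B3LYP-D3(BJ)/def2-SVP in the gas phase, beside a 1.9 kcal/mol reaction energy in electronic energy between the separate, relaxed molecules of the two sides at M06-2X/6-311+G(d,p)//B3LYP-D3(BJ)/def2-SVP in the gas phase. Going from B3LYP-D3(BJ)/def2-SVP to M06-2X/6-311+G(d,p)//B3LYP-D3(BJ)/def2-SVP, in electronic energy in the gas phase, lowers the barrier, counted from the reactant at its lowest located minimum, by 2.1 kcal/mol.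

And the last one? On the same structures the step has a barrier of 13.1 kcal/mol in electronic energy above the reactant at its lowest located minimum at ωB97M-V/def2-TZVP//B3LYP-D3(BJ)/def2-SVP in the gas phase, beside a 1.2 kcal/mol reaction energy in electronic energy between the separate, relaxed molecules of the two sides at ωB97M-V/def2-TZVP//B3LYP-D3(BJ)/def2-SVP in the gas phase. Going from B3LYP-D3(BJ)/def2-SVP to ωB97M-V/def2-TZVP//B3LYP-D3(BJ)/def2-SVP, in electronic energy in the gas phase, lowers the barrier, counted from the reactant at its lowest located minimum, by 2.0 kcal/mol.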